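Start with the groups on the reacting atoms, straight from the drawing: `COc1cccc([C:5]#[N+:4][CH2-:2])c1.N#CC[N:7]=[CH2:9]>>COc1cccc([C:5]2=[N:4][CH2:2][N:7](CC#N)[CH2:9]2)c1`. The step drawn here, read from left to right, is a 1,3-dipolar cycloaddition of a nitrile ylide to an imine.

On the left stands the nitrile ylide, `[CH2-:2][N+:4]#[C:5]c1cccc(OC)c1`. Its C5 carries a benzene ring with a methoxy group meta to that attachment, and C5 has no hydrogen. C5 is triply bonded to N4, which bears the formal plus charge. N4 is joined to C2, a methylene end with the formal minus charge. The other molecule is the imine, `[CH2:9]=[N:7]CC#N`. Its C9 is a methylene end with two hydrogens, double-bonded to N7, and N7 carries a cyanomethyl group, a methylene with a cyano group on it.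

On the right stands one molecule, `COc1cccc([C:5]2=[N:4][CH2:2][N:7](CC#N)[CH2:9]2)c1`, with no formal charges. It holds a five-membered ring of three carbons and two nitrogens. Two bonds are new: C5-C9 forms between the aryl-bearing carbon of the ylide and the methylene end of the imine, and C2-N7 forms between the methylene end of the ylide and the imine nitrogen. No link between atoms is lost in the drawing. C9-N7 drops to a single bond. The triple bond of the ylide appears in the ring as a carbon-nitrogen double bond, with the aryl group on its carbon. C2 is now bonded to two nitrogens, N4 and N7. N7 has three carbon neighbours: C2, C9 and the methylene of the cyanomethyl group.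

The comparison is of electronic energies in the gas phase; each reaction energy is taken between the separate, relaxed molecules of the two sides; both levels are run on one set of geometries, from B3LYP-D3(BJ)/def2-SVP. This step's reaction energy is -67.1 kcal/mol at B3LYP-D3(BJ)/def2-SVP and -61.0 kcal/mol at B3LYP-D3(BJ)/def2-TZVP, a shift of +6.1 kcal/mol. Among the 46 steps counted for this class, the same change of level shifts the reaction energy by +5.9 kcal/mol in the median, by +5.2 kcal/mol to +7.0 kcal/mol in eight of ten; this step, not one of those counted, lies inside that span. For a further step in this class, the class's rule gives that step's reaction energy at B3LYP-D3(BJ)/def2-TZVP as the one at B3LYP-D3(BJ)/def2-SVP plus 5.9 kcal/mol, with a margin of 1.1 kcal/mol, that span's farthest reach from its median; that margin is on the change of level alone. Worked on this step, -67.1 kcal/mol plus 5.9 kcal/mol makes -61.2 kcal/mol; the calculation at B3LYP-D3(BJ)/def2-TZVP has -61.0 kcal/mol; the two values lie 0.2 kcal/mol apart, inside the margin; without the median shift the two values lie 6.1 kcal/mol apart. B3LYP-D3(BJ)/def2-TZVP puts this step's reaction energy too high: on the same geometries ωB97M-V/def2-TZVP gives -71.5 kcal/mol.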